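Look at the board with the eyes of a forecaster who has only the structures, and the first thought would go to the carbanion carbon. Here is what we have drawn: `CC[S+:9]([CH2:1][CH3:4])[CH-:6]c1cc(F)cc(F)c1>>[CH2:4]=[CH2:1].CC[S:9][CH2:6]c1cc(F)cc(F)c1`.

As drawn, from left to right, this step is an alpha',beta elimination of a free sulfonium ylide over five centres, the ylide carbon taking the beta hydrogen, giving an alkene and a sulfide.

Let us read the left side slowly, since we have time. S9 carries a formal positive charge and three carbon groups: a plain ethyl group, the ethyl group made of C1 and C4, and C6. C6 carries a formal negative charge and a phenyl ring with two fluorines. H4 sits on C4, the carbon one step removed from the sulfur. On the right side, C4 and C1 have left as the alkene, and C6 now holds the former H4 on a neutral sulfide. So H4-C6 forms, H4-C4 breaks and C1-S9 breaks, and C4-C1 rises to a double bond.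

The forecaster pictured C6 as an internal base reaching for H4. The forecaster reasoned that the ring and its fluorines would spread the negative charge on C6. That should make the ylide less basic and the abstraction costlier than for an unstabilised ylide. The positive sulfur should acidify H4, and the forecaster argued that the step should release energy. The tether between the two ends should also help. The forecaster concluded that the barrier would sit above that of a more basic ylide. The forecaster judged that the driving force should keep the transition state from coming late. The forecaster reasoned that the stabilised carbanion would need the proton well moved, and it concluded that the transition state would be central. The forecaster expected clear stretching of C1-S9 from a normal single-bond length and elongation of H4-C4.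

Now we go to the calculation and stand at the saddle point, which has a single imaginary frequency of 603i cm-1. What moves in that mode? H4-C6 makes up 67% of the stretching of the three forming and breaking bonds in the imaginary mode, and H4-C4 makes up 31% of the stretching of the three forming and breaking bonds in the imaginary mode. C1-S9 makes up 3% of the stretching of the three forming and breaking bonds in the imaginary mode.

Next we take the bonds one at a time, beginning with the one that loses the hydrogen. The optimised structure has H4-C4 at 1.10 Å at the reactant end of the path, and the saddle point has H4-C4 at 1.25 Å at the transition state. The forecast of 1.35 Å for H4-C4 came out 0.10 Å too long, which counts as a hit.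

On the sulfur side, the computed path has C1-S9 at 1.87 Å at the reactant end of the path, and the saddle point has C1-S9 at 2.46 Å at the transition state. The forecast of 2.30 Å for C1-S9 came out 0.16 Å too short.

At the receiving carbon we find H4-C6 at 1.61 Å, and the product end has H4-C6 at 1.10 Å at the product end of the path. For the four atoms running from H4 to S9, the structure has an angle H4-C4-C1-S9 of 2° at the transition state.

How far has each bond come at the top of the path? We need a measure for that question: by bond order is meant the Wiberg bond order in the IAO basis, by charge the IAO charge, at B3LYP-D3(BJ)/def2-SVP. The saddle point carries H4-C6 with a bond order of 0.30 at the transition state, H4-C4 with a bond order of 0.63 and C1-S9 with a bond order of 0.37. For the pair of carbons on their way out as the alkene, it carries C4-C1 with a bond order of 1.32. H4-C6 has covered 31% of the way to its product bond order, and H4-C4 has covered 34% of the way to its product bond order. C1-S9 has covered 57% of the way to its product bond order, and the three forming and breaking bonds have made 41% of their change in bond order on average. The blind forecast that the transition state would be central holds: the transition state is central.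

Let us stay with the shape of the path for a moment. Along the path the bonds change in one stage, and along the path H4-C4 and H4-C6 change together. C1-S9 is further along than H4-C6 at the transition state, and the structure has a synchronicity of 0.80 at the transition state.

The charges on the two ends of the ylide belong on the board as well. S9 shows a charge of 0.72 e on S9 at the reactant end of the path and a charge of 0.38 e on S9 at the transition state. C6 shows a charge of -0.58 e on C6 at the reactant end of the path and a charge of -0.41 e on C6 at the transition state.

Now we come to energy, where unless something else is named, an energy here is a free energy (low modes after Grimme, 1 atm) at ωB97M-V/def2-TZVP on geometries from B3LYP-D3(BJ)/def2-SVP in the gas phase and a barrier is counted from the minimum at the reactant end of the path. The step as a whole comes with a reaction energy that comes to -22.7 kcal/mol between the minima at the two ends of the path, in free energy (low modes after Grimme, 1 atm) at ωB97M-V/def2-TZVP//B3LYP-D3(BJ)/def2-SVP in the gas phase. That leaves the climb itself, the last thing on our board.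

Keeping the structures of the saddle point and of the minima on both sides as B3LYP-D3(BJ)/def2-SVP gave them, the barrier in free energy (low modes after Grimme, 1 atm) above the minimum at the reactant end of the path in the gas phase is 11.6 kcal/mol at B3LYP-D3(BJ)/def2-SVP, 13.2 kcal/mol at B3LYP/6-31G(d), 15.0 kcal/mol at B3LYP-D3(BJ)/def2-TZVP, 17.0 kcal/mol at ωB97X-D/def2-SVP and 21.2 kcal/mol at ωB97M-V/def2-TZVP. The blind forecast of 26.0 kcal/mol for the barrier in free energy (low modes after Grimme, 1 atm) above the minimum at the reactant end of the path at ωB97M-V/def2-TZVP//B3LYP-D3(BJ)/def2-SVP in the gas phase came out 4.8 kcal/mol too high.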